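Look at the two molecules as drawn before you think about any energy. The diene is `C/[CH:4]=[CH:9]/[CH:5]=[CH:8]/Cl`: C4 carries a methyl group and C8 carries a chlorine atom. Its partner is `O=C[CH:3]=[CH2:6]`: C3 carries the aldehyde group and C6 is a plain methylene end. What has to happen? C4-C3 forms and C8-C6 forms, and the reacting atoms make a ring of six atoms at the transition state, in the endo arrangement, with the aldehyde's carbonyl group s-cis to the C3-C6 double bond. The product `C[C@H]1C=C[C@@H](Cl)C[C@H]1C=O` is a six-membered ring that bears methyl, chlorine and aldehyde groups on three of its carbons.

How high would you set the climb from the structures alone? The forecaster reasoned that the methyl group and the lone pair of chlorine should help the diene a little. It thought that groups on both diene ends would add some cost where the new bonds close. The forecaster judged the enal a reasonable partner without strong activation, and it expected a barrier in the usual range for such weakly activated pairs. For the reaction energy, the forecaster reasoned that trading two pi bonds for two sigma bonds should release much energy. It expected the lost conjugation in both partners to take some of that back.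

Now you need a convention: energies are given in electronic energy at ωB97M-V/def2-TZVP//B3LYP-D3(BJ)/def2-SVP in the gas phase, unless something else is named, and a barrier is counted from the separated molecules. For this saddle point the calculation finds a barrier of 17.0 kcal/mol in electronic energy above the separated molecules at ωB97M-V/def2-TZVP//B3LYP-D3(BJ)/def2-SVP in the gas phase. On the height of the climb, the blind forecast of 20.0 kcal/mol for the barrier in electronic energy above the separated molecules at ωB97M-V/def2-TZVP//B3LYP-D3(BJ)/def2-SVP in the gas phase lies 3.0 kcal/mol over the calculated value. The product side comes with a reaction energy in electronic energy between the separate, relaxed molecules of the two sides at ωB97M-V/def2-TZVP//B3LYP-D3(BJ)/def2-SVP in the gas phase that comes to -43.5 kcal/mol. The blind forecast of -38.0 kcal/mol for the reaction energy in electronic energy between the separate, relaxed molecules of the two sides at ωB97M-V/def2-TZVP//B3LYP-D3(BJ)/def2-SVP in the gas phase lies 5.5 kcal/mol over the calculated value.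

Is that barrier the only number you can quote for this saddle point? Keep the geometries and change the level: the barrier in electronic energy above the separated molecules in the gas phase, always with the saddle point and the minima on both sides as optimised at B3LYP-D3(BJ)/def2-SVP, comes to 10.0 kcal/mol at B3LYP-D3(BJ)/def2-SVP, 8.3 kcal/mol at PBE0-D3(BJ)/def2-SVP, 16.3 kcal/mol at ωB97X-D/6-311+G(d,p), 18.4 kcal/mol at ωB97X-D/def2-TZVP and 17.0 kcal/mol at ωB97M-V/def2-TZVP. Take the shifts one at a time. Set against B3LYP-D3(BJ)/def2-SVP, PBE0-D3(BJ)/def2-SVP//B3LYP-D3(BJ)/def2-SVP lowers the barrier, counted from the separated molecules, by 1.7 kcal/mol, both in electronic energy in the gas phase. With another functional, set against B3LYP-D3(BJ)/def2-SVP, ωB97X-D/6-311+G(d,p)//B3LYP-D3(BJ)/def2-SVP raises the barrier, counted from the separated molecules, by 6.3 kcal/mol, both in electronic energy in the gas phase. With the same functional and the other basis, set against B3LYP-D3(BJ)/def2-SVP, ωB97X-D/def2-TZVP//B3LYP-D3(BJ)/def2-SVP raises the barrier, counted from the separated molecules, by 8.4 kcal/mol, both in electronic energy in the gas phase.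

What does a surrounding medium do? Going from the gas phase to a conductor-like polarizable continuum model of toluene at B3LYP-D3(BJ)/def2-SVP, in electronic energy, moves the barrier, counted from the separated molecules, by 0.1 kcal/mol, which counts as about the same, and going from the gas phase to the SMD (solvation model based on density) continuum model of toluene at B3LYP-D3(BJ)/def2-SVP, in electronic energy, moves the barrier, counted from the separated molecules, by 0.2 kcal/mol, which counts as about the same. For the second solvent, going from the gas phase to a conductor-like polarizable continuum model of acetonitrile at B3LYP-D3(BJ)/def2-SVP, in electronic energy, moves the barrier, counted from the separated molecules, by 0.3 kcal/mol, which counts as about the same, and going from the gas phase to the SMD (solvation model based on density) continuum model of acetonitrile at B3LYP-D3(BJ)/def2-SVP, in electronic energy, moves the barrier, counted from the separated molecules, by 0.5 kcal/mol, which counts as about the same.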